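Student: Here is my step, `C[C:2](=O)[O:7]/[C:1](C)=[CH:5]\[C:9](c1ccccc1F)=[O:6]>>C[C:2](=O)[O:6]/[C:9](c1ccccc1F)=[CH:5]\[C:1](C)=[O:7]`. How far does its barrier differ from one level of theory to another?

Tutor: Let us read the drawing carefully, beginning with the two bonds that are made and broken: O6-C2 forms and O7-C2 breaks. C2 is the carbonyl carbon of the acetyl group, and it keeps its methyl group and its own carbonyl oxygen throughout. Now trace the chain that links the two oxygens: O7, C1, C5, C9, O6. C1 bears a methyl group, and C9 bears the ortho-fluorophenyl ring. The drawing changes along this chain as well: C5-C1 drops to a single bond, C9-C5 rises to a double bond, C1-O7 rises to a double bond, and O6-C9 drops to a single bond.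

As drawn, from left to right, this step is a 1,5-shift of an acyl group between the two oxygens of an enol ester of a 1,3-dicarbonyl compound.

Before any number, you need to know where the structures come from. The saddle point and the minima on both sides were optimised at B3LYP-D3(BJ)/def2-SVP, and every other level is a single point on those geometries. Two questions are then open. Which way does each of the other levels shift the barrier, and by how much? And how high is the barrier at each of them? What follows is electronic energy at B3LYP-D3(BJ)/def2-SVP in the gas phase wherever nothing else is named, with each barrier counted from the reactant at its lowest located minimum.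

We take the shifts one at a time, staying with one functional and passing from basis set to basis set. In the calculation, going from B3LYP-D3(BJ)/def2-SVP to B3LYP/6-31G(d)//B3LYP-D3(BJ)/def2-SVP, in electronic energy in the gas phase, moves the barrier, counted from the reactant at its lowest located minimum, by 0.3 kcal/mol, which counts as about the same (this shift includes the effect of dropping the dispersion correction). Next, going from B3LYP-D3(BJ)/def2-SVP to B3LYP-D3(BJ)/6-31G(d)//B3LYP-D3(BJ)/def2-SVP, in electronic energy in the gas phase, moves the barrier, counted from the reactant at its lowest located minimum, by 0.4 kcal/mol, which counts as about the same. Then, going from B3LYP-D3(BJ)/def2-SVP to B3LYP-D3(BJ)/def2-TZVP//B3LYP-D3(BJ)/def2-SVP, in electronic energy in the gas phase, moves the barrier, counted from the reactant at its lowest located minimum, by 0.1 kcal/mol, which counts as about the same.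

Two levels remain, and each is named after another functional. Here, going from B3LYP-D3(BJ)/def2-SVP to ωB97M-V/def2-TZVP//B3LYP-D3(BJ)/def2-SVP, in electronic energy in the gas phase, raises the barrier, counted from the reactant at its lowest located minimum, by 1.9 kcal/mol. Finally, going from B3LYP-D3(BJ)/def2-SVP to ωB97X-D/def2-SVP//B3LYP-D3(BJ)/def2-SVP, in electronic energy in the gas phase, raises the barrier, counted from the reactant at its lowest located minimum, by 2.7 kcal/mol.

Now for the barriers themselves, taken in the same order. For this saddle point, the barrier in electronic energy above the reactant at its lowest located minimum in the gas phase, always with the saddle point and the minima on both sides as optimised at B3LYP-D3(BJ)/def2-SVP, comes to 12.1 kcal/mol at B3LYP-D3(BJ)/def2-SVP, 11.9 kcal/mol at B3LYP/6-31G(d), 11.7 kcal/mol at B3LYP-D3(BJ)/6-31G(d), 12.0 kcal/mol at B3LYP-D3(BJ)/def2-TZVP, 14.0 kcal/mol at ωB97M-V/def2-TZVP and 14.8 kcal/mol at ωB97X-D/def2-SVP.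

You can also ask about the two ends of the step. In the reactant, the ester oxygen O7 stands on C1, the carbon with the methyl group, while O6 is the ketone oxygen on C9, the carbon with the ring. In the product, O6 is the ester oxygen on C9, and O7 is the ketone oxygen on C1. How far apart in energy do the two sides lie at each level?

For the two sides, the calculation gives a reaction energy in electronic energy between the separate, relaxed molecules of the two sides at B3LYP-D3(BJ)/def2-SVP in the gas phase that comes to 0.1 kcal/mol, and also a reaction energy in electronic energy between the separate, relaxed molecules of the two sides at B3LYP/6-31G(d)//B3LYP-D3(BJ)/def2-SVP in the gas phase that comes to 0.6 kcal/mol. Next come a reaction energy in electronic energy between the separate, relaxed molecules of the two sides at B3LYP-D3(BJ)/6-31G(d)//B3LYP-D3(BJ)/def2-SVP in the gas phase that comes to 0.0 kcal/mol and a reaction energy in electronic energy between the separate, relaxed molecules of the two sides at B3LYP-D3(BJ)/def2-TZVP//B3LYP-D3(BJ)/def2-SVP in the gas phase that comes to -0.1 kcal/mol. The remaining two entries are a reaction energy in electronic energy between the separate, relaxed molecules of the two sides at ωB97M-V/def2-TZVP//B3LYP-D3(BJ)/def2-SVP in the gas phase that comes to 0.4 kcal/mol and a reaction energy in electronic energy between the separate, relaxed molecules of the two sides at ωB97X-D/def2-SVP//B3LYP-D3(BJ)/def2-SVP in the gas phase that comes to 0.7 kcal/mol.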